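`[H]/[N:2]=[CH:1]\CC.O=[CH:8][NH2:5]`

Start with the ring of six atoms that the reacting centres form at the saddle point: C1, N2, H5, N5, C8 and H8. What has to happen inside it? The two molecules are the imine `[H]/[N:2]=[CH:1]\CC` and the amide `O=[CH:8][NH2:5]`. The amide carries one hydrogen on carbon, H8, and one of its nitrogen hydrogens is H5. Both leave: C8-H8 breaks and N5-H5 breaks. Both arrive on the imine: C1-H8 forms and N2-H5 forms. In the drawn structures C1-N2 drops to a single bond and N5-C8 rises to a double bond. What remains is the amine `CCCN` and `N=C=O`. In short, the whole step is `[H]/[N:2]=[CH:1]\CC.O=[CH:8][NH2:5]>>CC[CH2:1][NH2:2].O=[C:8]=[NH:5]`.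

So much can be read from the drawings. They are silent on the price. How high is the barrier? And a sceptic adds a second question at once: how far does that number depend on the level at which it is evaluated?

Before any energy, the convention must be fixed: the level is B3LYP-D3(BJ)/def2-SVP in the gas phase and the energies are given in electronic energy, unless something else is named; a barrier is counted from the separated molecules. The other two levels are single points on the structures optimised there.

The calculation gives, at the geometry's own level, a barrier in electronic energy above the separated molecules at B3LYP-D3(BJ)/def2-SVP in the gas phase that comes to 28.3 kcal/mol. What do the same structures give elsewhere? Next comes a barrier in electronic energy above the separated molecules at M06-2X/def2-TZVP//B3LYP-D3(BJ)/def2-SVP in the gas phase that comes to 37.5 kcal/mol. The third evaluation yields a barrier in electronic energy above the separated molecules at ωB97M-V/def2-TZVP//B3LYP-D3(BJ)/def2-SVP in the gas phase that comes to 38.7 kcal/mol.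

What lies on the other side of the saddle point? The calculation gives a -5.7 kcal/mol reaction energy in electronic energy between the separate, relaxed molecules of the two sides at B3LYP-D3(BJ)/def2-SVP in the gas phase. The second evaluation gives a -7.0 kcal/mol reaction energy in electronic energy between the separate, relaxed molecules of the two sides at M06-2X/def2-TZVP//B3LYP-D3(BJ)/def2-SVP in the gas phase. The third gives a -5.9 kcal/mol reaction energy in electronic energy between the separate, relaxed molecules of the two sides at ωB97M-V/def2-TZVP//B3LYP-D3(BJ)/def2-SVP in the gas phase.

What remains to be known is the size of each displacement of the barrier against the geometry's own level, taken in the same order. According to the calculation, in electronic energy in the gas phase, the change from B3LYP-D3(BJ)/def2-SVP to M06-2X/def2-TZVP//B3LYP-D3(BJ)/def2-SVP raises the barrier, counted from the separated molecules, by 9.2 kcal/mol. Likewise, in electronic energy in the gas phase, the change from B3LYP-D3(BJ)/def2-SVP to ωB97M-V/def2-TZVP//B3LYP-D3(BJ)/def2-SVP raises the barrier, counted from the separated molecules, by 10.4 kcal/mol.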